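A: What the forecaster could see: the reactant `[H]/[N:2]=[C:9](/C)[N:7](N)[C:4](N)=O`, the product `C/[C:9](=[N:7]\N)[NH:2][C:4](N)=O`, the list of bonds that change, the method and the medium. What it had no view of: any number from the calculation.

B: Then read the drawings for me.

A: In the reactant the carbonyl carbon C4 is bonded to N7, the nitrogen that bears an amino group. N2 is the imine nitrogen, doubly bonded to C9, and C9 also bears a methyl group. In the product C4 is bonded to N2. C4-N7 breaks and N2-C4 forms. N2-C9 drops to a single bond, and C9-N7 rises to a double bond. N2 and N7 are both bonded to C9, so the reacting atoms N2, C9, N7 and C4 make a ring of four.

B: How did the forecaster reason toward a barrier?

A: The forecaster pictured the lone pair of N2 adding to C4 from a poor angle. It reasoned that the two nitrogens could reach C4 only if the unit around C9 twisted out of conjugation. The forecaster thought that the oxygen and the amino group on C4 would steady a roughly tetrahedral carbon. It reasoned that the amino group on N7 would make N7 a reasonable leaving nitrogen. Weighing cost against help, the forecaster expected a barrier that would be neither easy nor extreme.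

B: And the look of the transition state?

A: The forecaster judged the two nitrogens nearly alike, and it concluded that the transition state would be central. It expected the breaking bond to be stretched a little beyond a normal amide bond. It expected the forming bond to be the longer of the two.

B: Now the calculation. Geometry, please.

A: At the saddle point the calculation gives lengths of 1.78 Å for C4-N7 and 1.72 Å for N2-C4 at the transition state.

B: What does bond order mean in what comes next?

A: A word on definitions: bond orders are Wiberg bond orders in the IAO basis and charges are IAO charges, at B3LYP-D3(BJ)/def2-SVP on the data set's geometries. The calculation gives a C4-N7 bond order of 0.52 at the transition state and an N2-C4 bond order of 0.57. For the two bonds to C9 it gives an N2-C9 bond order of 1.48 and a C9-N7 bond order of 1.37.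

B: How far have the forming and breaking bonds changed?

A: On their mean: the two forming and breaking bonds have made 52% of their change in bond order on average.

B: Then the energies. Under which convention?

A: On the convention: what follows is electronic energy at B3LYP-D3/TZVP in the gas phase wherever nothing else is named, with each barrier counted from the reactant as the data set optimised it on its own. The energies are the RGD1 data set's own, at B3LYP-D3/TZVP; the set assigned the saddle point to this reaction with a trained classifier and reports no path followed from it at a DFT level; bond orders and charges are ours, at B3LYP-D3(BJ)/def2-SVP on the data set's geometries. The data set lists this step in the opposite direction: the side told here as the reactant is the one that it lists as the product, and the barrier told here is counted from the data set's own energies of the saddle point and of that side.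

B: How high is the barrier?

A: The calculation gives a barrier in electronic energy at B3LYP-D3/TZVP in the gas phase (above the reactant as the data set optimised it on its own) that comes to 44.7 kcal/mol.

B: And between the two sides?

A: There the calculation gives a -1.0 kcal/mol reaction energy in electronic energy at B3LYP-D3/TZVP in the gas phase (between the molecules of the two sides, each as the data set optimised it on its own). For the way back it gives a 45.7 kcal/mol reverse barrier in electronic energy at B3LYP-D3/TZVP in the gas phase (above the product as the data set optimised it on its own).

B: Take the verdicts item by item. The barrier?

A: On the barrier: the blind forecast of 34.0 kcal/mol for the barrier in electronic energy at B3LYP-D3/TZVP in the gas phase (above the reactant as the data set optimised it on its own) came out 10.7 kcal/mol too low.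

B: The position of the saddle point?

A: On the position: the blind forecast that the transition state would be central holds: the saddle point is central.

B: The breaking bond?

A: On C4-N7: the blind forecast of 1.80 Å for C4-N7 at the transition state came out 0.02 Å too long, which counts as a hit.

B: The forming bond?

A: On N2-C4: the forecast of 1.90 Å for N2-C4 came out 0.18 Å too long.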